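Read the drawing first: `c1c(ccc(O)c1)C(N([C@@H]1CCCC[C@H]1[N:1](C)CC=C)C)=O.[CH3:4][Cl:2]>>c1(ccc(O)cc1)C(=O)N(C)[C@@H]1CCCC[C@H]1[N+:1](C)([CH3:4])CC=C.[Cl-:2]`. N1 carries a methyl group, an allyl group and a ring carbon of the cyclohexane. The neighbouring ring carbon bears a second nitrogen, an amide nitrogen with its own methyl group and a benzoyl group that has a hydroxyl group para on the benzene ring. C4 carries three hydrogens and Cl2. On the right N1 has four carbon groups and a positive charge, and Cl2 stands alone as chloride. N1-C4 forms and C4-Cl2 breaks; the allyl double bond and the amide stand unchanged on both sides. The change drawn is an SN2 attack on an alkyl halide by a tertiary amine.

What does "the barrier" of this step mean? How high is the saddle point above the reactants? Does the figure change with the kind of energy? Does it change with the zero of the count?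

The source of both geometries and energies is a neural network potential, OrbMol v2. To keep the figures straight, counting starts at the separated molecules, with gas-phase electronic energy, if nothing else is said. The step carries a 24.3 kcal/mol barrier, in electronic energy, above the separate molecules. The barrier belongs to one starting conformer.

The kind of energy comes next. The treatment of low modes after Grimme gives each vibration an entropy between that of a harmonic oscillator and that of a free rotor, the softer the vibration, the closer to the rotor, while zero-point energy and enthalpy stay harmonic. Free energy (Grimme's treatment of low modes, at 298 K and 1 atm) in place of electronic energy lifts the barrier from the separated molecules by 14.8 kcal/mol. The step then carries a 39.1 kcal/mol barrier, in free energy, above the isolated molecules.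

Now the zero. Does the count begin with the substrate and the chloromethane apart, or with the two held together as a pair? Counting from the complex of both partners instead of the separate molecules puts 6.2 kcal/mol on the electronic barrier. The figure there is a 30.5 kcal/mol barrier, in electronic energy, above the partners' complex. Beside it stands a 34.4 kcal/mol barrier, in free energy, above the partners' complex. The potential stands in for ωB97M-V with def2-TZVPD.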